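`C[Si](C)(C)C[C:6](=O)[O:1]/[CH:5]=[CH:2]\[CH:7]=[N:3]\C>>C[Si](C)(C)C[C:6](=O)[N:3](C)/[CH:7]=[CH:2]\[CH:5]=[O:1]`

`C/[N:3]=[CH:7]/[CH:2]=[CH:5]\[O:1][C:6](=O)c1ccccc1>>C[N:3](/[CH:7]=[CH:2]\[CH:5]=[O:1])[C:6](=O)c1ccccc1`

The two reactions drawn here belong to one class: read from left to right, each is a 1,5-shift of an acyl group from oxygen to nitrogen.

The single change between the two structures is the group on C6: a (trimethylsilyl)methyl group in the (trimethylsilyl)methyl member, a phenyl group in the phenyl member. In the (trimethylsilyl)methyl member a methylene carbon stands between C6 and a silicon atom that bears three methyl groups; in the phenyl member a carbon of the ring is bonded directly to C6. Each reactant is an ester: C6 is a carbonyl carbon bonded to O1, and O1 is bonded in turn to C5. A chain of three carbons, C5, C2 and C7, runs from O1 to N3, with double bonds at C2-C5 and N3-C7; N3 is an imine nitrogen carrying a methyl group. In both reactions N3-C6 forms and O1-C6 breaks. The varied group sits directly on the atom at which these two bonds change. Along the chain, C5-O1 rises to a double bond, C2-C5 drops to a single bond, C7-C2 rises to a double bond and N3-C7 drops to a single bond. Each product is an amide at one end of the chain and an aldehyde at the other: N3 is bonded to C6, C7 and its methyl group, and C5 bears O1 as its carbonyl oxygen.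

The barriers are given in electronic energy, all of them at B3LYP-D3(BJ)/def2-SVP; the two barriers have the same kind of zero: the reactant at its lowest located minimum; each structure is the one optimised in the gas phase, with the solvent model added by a single-point calculation; which barrier is the lower is said only for gaps over 1.0 kcal/mol. In the gas phase the calculation gives 13.7 kcal/mol for the (trimethylsilyl)methyl member and 13.1 kcal/mol for the phenyl member: the two lie 0.6 kcal/mol apart, too close to call. The barriers in a conductor-like polarizable continuum model of acetonitrile are 12.6 kcal/mol for the (trimethylsilyl)methyl member and 10.5 kcal/mol for the phenyl member, a gap of 2.1 kcal/mol with the phenyl member as the lower. From the gas phase to the conductor-like model of acetonitrile the (trimethylsilyl)methyl member's barrier moves by -1.1 kcal/mol and the phenyl member's by -2.6 kcal/mol; taken as the phenyl member's barrier less the (trimethylsilyl)methyl member's, the gap is -0.6 kcal/mol in the gas phase and -2.1 kcal/mol in the conductor-like model of acetonitrile, a move of 1.5 kcal/mol. For the 151 pairs counted in this class, which 137 reactions make up, the same change of medium moves a barrier by 1.1 kcal/mol in the median and a pair's gap by 0.7 kcal/mol, sizes without sign; eight of ten gaps move by 1.5 kcal/mol or less; taken over the 92 pairs whose gap is called in the gas phase: the same order in the conductor-like model of acetonitrile in 83, the other order in none, too close to call in 9; the class's count takes in this pair too. Turning to a further pair of the class, carry the gap over from the gas phase to the conductor-like model of acetonitrile unchanged and allow 1.5 kcal/mol, which covers eight cases of ten; against a gap's 0.7 kcal/mol, a barrier's own median move is 1.1 kcal/mol: more, but not twice as much; these numbers leave aside how near the continuum model comes to the truth. This pair's gap moves by 1.5 kcal/mol, within the allowance of 1.5 kcal/mol; too close to call in the gas phase, the pair's order is called in the conductor-like model of acetonitrile: the phenyl member has the lower barrier.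

How often such an estimate holds was counted on some computed cases of the class; for further cases it may hold less often.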